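The forecaster could see the two drawn structures, the list of bonds that change, and the level and medium asked for; it saw no geometry, no energy and no bond order. The reactant is `[H]/N=C/C(N)(CC)C(=O)O` and the product is `[H]/N=C(\C(=O)O)C(N)CC`. With labels the step reads `[H]/[N:8]=[CH:9]/[C:6](C(=O)O)([NH2:4])[CH2:7]C>>[H]/[N:4]=[C:6](\C(=O)O)[CH:9]([NH2:8])[CH2:7]C`. In the reactant, C6 carries the amino nitrogen N4, the carboxylic acid group, the ethyl carbon C7 and the imine carbon C9. C9 is doubly bonded to N8. Two bonds form and two bonds break. C9-C7 forms and C7-C6 breaks, which moves the ethyl group to the neighbouring carbon. N8-H4 forms and N4-H4 breaks, which moves the proton from one nitrogen to the other. In the drawn product the double bond lies between C6 and N4, and N8 is an amino nitrogen on C9.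

The forecaster reasoned that a saturated alkyl carbon would be a poor migrating group, since it thought that such a carbon has neither a lone pair nor a pi system to support bonding to two carbons at a time. It expected the proton transfer to spare the molecule a full separation of charge. The nitrogen giving up H4 should, in the forecaster's view, push C7 away from C6, and the nitrogen taking up H4 should make C9 more ready to receive it. Even with that help the forecaster expected a gas-phase barrier above those of ordinary tautomerisations. For the geometry, the forecaster pictured C7 roughly midway between C6 and C9, and it guessed the forming carbon-carbon distance from that bridged arrangement. The forecaster thought that the stretching of the N-H bond at N4 would drive the migration, so it expected the proton to be somewhat further transferred than the carbon. A bridged shift with roughly equal partial bonds should, the forecaster argued, have a central transition state.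

In the optimised saddle point the reacting atoms form a ring of six atoms. The migrating carbon comes into view with C9-C7 measuring 2.32 Å at the transition state, against C9-C7 measuring 1.55 Å at the product end of the path. The blind forecast of 2.05 Å for C9-C7 at the transition state came out 0.27 Å too short. The bond that C7 leaves appears as C7-C6 measuring 1.90 Å. C7 therefore sits nearer to C6, with less equal partial bonds, than in the forecaster's roughly midway picture. On the proton's side the calculation finds N4-H4 measuring 1.69 Å, beside N4-H4 measuring 1.02 Å at the reactant end of the path. For this distance, the blind forecast of 1.30 Å for N4-H4 at the transition state came out 0.39 Å too short. The other nitrogen has N8-H4 measuring 1.09 Å.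

How far has each bond come? As a convention, charges are IAO charges and bond orders are Wiberg bond orders in the IAO basis, at B3LYP-D3(BJ)/def2-SVP. For the proton, N4-H4 has made 80% of its change in bond order at the transition state, and N8-H4 has made 76% of its change in bond order. For the carbon, C7-C6 has made 46% of its change in bond order, and C9-C7 has made 20% of its change in bond order. Over the set, the four forming and breaking bonds have made 55% of their change in bond order on average. The blind forecast that the transition state would be central holds: the transition state is central.

The height of the saddle point remains. Throughout, energies are given in electronic energy at ωB97M-V/def2-TZVP//B3LYP-D3(BJ)/def2-SVP in the gas phase, unless something else is named, and a barrier is counted from the minimum at the reactant end of the path. The two ends of the path are separated by a reaction energy in electronic energy between the minima at the two ends of the path at ωB97M-V/def2-TZVP//B3LYP-D3(BJ)/def2-SVP in the gas phase that comes to 0.1 kcal/mol. Between them the computed profile has a barrier in electronic energy above the minimum at the reactant end of the path at ωB97M-V/def2-TZVP//B3LYP-D3(BJ)/def2-SVP in the gas phase that comes to 55.6 kcal/mol. On this energy, the blind forecast of 58.0 kcal/mol for the barrier in electronic energy above the minimum at the reactant end of the path at ωB97M-V/def2-TZVP//B3LYP-D3(BJ)/def2-SVP in the gas phase came out 2.4 kcal/mol too high.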